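I start at the reactant end and read the structures. The reaction as drawn is `CC[CH:1]=[N+:8]=[N-:5].C[CH:3]=[S:7]>>CC[C@H:1]1[N:8]=[N:5][C@@H:3](C)[S:7]1`. As drawn, from left to right, this step is a 1,3-dipolar cycloaddition of a diazo compound to a thiocarbonyl group.

Take the left partner. C1 carries an ethyl group and one hydrogen, and it is double-bonded to N8. N8 is double-bonded to N5. N8 has the formal plus charge, N5 the formal minus charge. Now the right partner. C3 carries a methyl group and one hydrogen, and it is double-bonded to S7. On the right of the arrow I see a ring of five atoms, running C1, N8, N5, C3, S7 and back to C1. The formal charges are gone.

I count what must happen. Two bonds form: C1-S7 and N5-C3. C1-N8 drops to a single bond. S7-C3 drops to a single bond. N8-N5 is drawn double on both sides of the arrow. C1 and N5 are the two ends of the three-atom chain. S7 and C3 are the two atoms of the other partner.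

Now I need terms for what I read along the path. Bond orders are Wiberg bond orders in the IAO basis and charges are IAO charges. Barriers are counted from the complex of the two partners; unless something else is named they are given in electronic energy, in the gas phase, at B3LYP-D3(BJ)/def2-SVP.

I look at the two pairs that have to meet, C1 with S7 and N5 with C3. In the calculation, at 3% of the stretch of the path in which the bonds change the electronic energy at B3LYP-D3(BJ)/def2-SVP in the gas phase is 1.3 kcal/mol above the complex of the two partners, with C1-S7 at 2.81 Å (bond order 0.10), N5-C3 at 2.64 Å (0.10).

I want the top of the climb next. Where does the transition state lie? The transition state comes at 37% of the stretch of the path in which the bonds change. The saddle point carries a barrier of 3.9 kcal/mol in electronic energy above the complex of the two partners at B3LYP-D3(BJ)/def2-SVP in the gas phase. Beside it I set a barrier of 4.8 kcal/mol in electronic energy above the complex of the two partners at ωB97M-V/def2-TZVP//B3LYP-D3(BJ)/def2-SVP in the gas phase.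

How far have the bond changes come there? Judged by how far the bond changes have come at the transition state, 27% on average (under 40% early, over 60% late), the transition state is early; the per cent of the stretch says where it lies on the way, which is another measure. At that same point, which of C1-S7 and N5-C3 has come further? At the transition state, C1-S7 and N5-C3 are about equally far along. And along the way, do these two bonds change together, or one after the other? Along the path C1-S7 and N5-C3 change together. Along the path the bonds change in one stage.

Past the top I stay with the same atoms, C1, S7, N5 and C3. On the far side of the saddle point, at 49% of the stretch of the path in which the bonds change the electronic energy at B3LYP-D3(BJ)/def2-SVP in the gas phase is 2.8 kcal/mol above the complex of the two partners, with C1-S7 at 2.41 Å (bond order 0.44), N5-C3 at 2.11 Å (0.44). At 49% of that stretch the path is not yet at its end: the energy there lies 31.1 kcal/mol above the minimum at the product end of the path. The step as a whole has a reaction energy of -28.3 kcal/mol in electronic energy between the minima at the two ends of the path at B3LYP-D3(BJ)/def2-SVP in the gas phase. For steps of this kind the more reliable ωB97M-V/def2-TZVP puts the reaction energy about 8 kcal/mol lower than B3LYP-D3(BJ)/def2-SVP does, which would make it about -36 kcal/mol for this step.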